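`CCC[C:6](=[O:5])[CH:1]=[C:2]=[O:4].CO[C:3]#[CH:7]`

What does exchanging the methyl group on C3 of the alkyne for a methoxy group do to the barrier of its ring closure with the ketene partner, and what differs at the transition state?

The reaction of the methoxy member is drawn as `CCC[C:6](=[O:5])[CH:1]=[C:2]=[O:4].CO[C:3]#[CH:7]>>CCC[c:6]1[o:5][c:3](OC)[cH:7][c:2](=[O:4])[cH:1]1`. In the ketene partner `CCC[C:6](=[O:5])[CH:1]=[C:2]=[O:4]`, a propyl group sits on C6, which carries O5, and C1 links C6 to the ketene carbon C2, which carries O4. This partner is the same in both members. In `CO[C:3]#[CH:7]` the methoxy group sits on C3 and C7 carries a hydrogen, while `C[C:3]#[CH:7]` has a methyl group on C3. Two bonds form: O5-C3 and C2-C7. The varied group therefore sits directly on an atom that gains a bond. The product of the methoxy member, `CCCc1cc(=O)cc(OC)o1`, holds a ring of six atoms.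

From these structures the forecaster reasoned that the four-atom unit from O5 to C2 would be strongly electron-poor. The forecaster expected the methoxy group to be a strong pi donor through its oxygen lone pair. It reasoned that this donor would raise the occupied pi level of the alkyne and polarize the triple bond. C7 would then carry excess electron density for the electrophilic C2, and C3 would become the electron-poor end for O5. The forecaster judged the methyl group to be only a weak donor, and it expected that alkyne to behave nearly like an unactivated one. The forecaster concluded that the methoxy member should have the lower barrier, and it put a figure on the gap.

Unless something else is named, an energy here is an electronic energy at ωB97M-V/def2-TZVP on geometries from B3LYP-D3(BJ)/def2-SVP in the gas phase, and a barrier is counted from the separated molecules. On the order of the two members, the blind forecast that the methoxy member would have the lower barrier holds: the barrier in electronic energy above the separated molecules at ωB97M-V/def2-TZVP//B3LYP-D3(BJ)/def2-SVP in the gas phase for the methyl member, 19.7 kcal/mol, is higher than that for the methoxy member, 10.7 kcal/mol. The blind forecast of 6.0 kcal/mol for the gap by which the methoxy member would lie below the other, both barriers taken in electronic energy above the separated molecules at ωB97M-V/def2-TZVP//B3LYP-D3(BJ)/def2-SVP in the gas phase, came out 3.0 kcal/mol too small. Side by side, the barrier in electronic energy above the separated molecules at ωB97M-V/def2-TZVP//B3LYP-D3(BJ)/def2-SVP in the gas phase of the methoxy member lies 9.0 kcal/mol below that of the methyl member.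

Now the transition states. The varied group stands on C3. The bond to take up now is O5-C3. The bond orders are of Wiberg's kind, in the IAO basis, at B3LYP-D3(BJ)/def2-SVP. The share of its change in bond order that O5-C3 has made at the transition state of the methyl member, 12%, is larger than that at the transition state of the methoxy member, 2%. The next bond is C2-C7, at the other alkyne carbon: the share of its change in bond order that C2-C7 has made at the transition state of the methoxy member, 29%, is smaller than that at the transition state of the methyl member, 35%. Within the members, at the transition state of the methyl member, O5-C3 is less advanced than C2-C7, and at the transition state of the methoxy member, C2-C7 is further along than O5-C3. Over both new bonds, the mean share of their change in bond order that the two forming bonds have made at the transition state of the methyl member, 24%, is larger than that at the transition state of the methoxy member, 16%. In the position along the path, the transition state is early in both members. How evenly the two bonds change comes next: the synchronicity at the transition state of the methyl member, 0.53, is larger than that at the transition state of the methoxy member, 0.16.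

At the end of the step, the reaction energy in electronic energy between the separate, relaxed molecules of the two sides at ωB97M-V/def2-TZVP//B3LYP-D3(BJ)/def2-SVP in the gas phase for the methoxy member, -69.3 kcal/mol, is lower than that for the methyl member, -59.1 kcal/mol. One further pair of barriers remains: the barrier in electronic energy above the separated molecules at B3LYP-D3(BJ)/def2-SVP in the gas phase for the methyl member, 12.2 kcal/mol, is higher than that for the methoxy member, 3.2 kcal/mol.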